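`COC(=O)c1cccc([C:3]#[N+:1][S-:9])c1.CO[CH:7]=[CH2:8]`

An aryl ring sits on C3 and a methoxy group sits on C7 in the reaction as drawn: `COC(=O)c1cccc([C:3]#[N+:1][S-:9])c1.CO[CH:7]=[CH2:8]>>COC(=O)c1cccc([C:3]2=[N:1][S:9][C@H:7](OC)[CH2:8]2)c1`. As drawn, from left to right, this step is a 1,3-dipolar cycloaddition of a nitrile sulfide to an alkene.

One reactant, `COC(=O)c1cccc([C:3]#[N+:1][S-:9])c1`, is a benzene ring with two substituents, and a single ring carbon lies between the two ring positions that hold them. One substituent is a methyl ester group. The other is the chain of three atoms C3, N1 and S9, attached to the ring through C3. C3 has a triple bond to N1 and bears no hydrogen. N1 carries a formal positive charge, and S9, the terminal atom bonded to N1, carries a formal negative charge. The other reactant, `[CH2:8]=[CH:7]OC`, is methyl vinyl ether, with a carbon-carbon double bond between C7 and C8. C7 carries the methoxy oxygen and one hydrogen, whereas C8 is a methylene end with no substituent.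

As drawn, the ends of the two reactants pair in one specific way: the aryl-bearing carbon meets the methylene end, and the sulfur meets the methoxy-bearing carbon. C3-C8 forms as a new bond, and S9-C7 forms as a new bond. C3-N1 drops to a double bond, and C8-C7 drops to a single bond. Both formal charges are gone in the product, `COC(=O)c1cccc([C:3]2=[N:1][S:9][C@H:7](OC)[CH2:8]2)c1`. Its new feature is a five-membered ring of C3, N1, S9, C7 and C8, which retains the aryl ring on C3 and the methoxy group on C7, a stereocentre drawn with one defined configuration.

Counted from the separated molecules: electronic energies, gas phase, geometries from B3LYP-D3(BJ)/def2-SVP throughout. 10.1 kcal/mol at M06-2X/def2-TZVP, 8.7 kcal/mol at ωB97M-V/def2-TZVP: this step's barrier moves by -1.4 kcal/mol between the two. In its class, 462 steps computed alike, the same change comes to -1.4 kcal/mol in the median and to between -2.1 kcal/mol and -0.9 kcal/mol in eight of ten: this step lies inside that span. A next step of this class computed alike: its barrier at M06-2X/def2-TZVP plus the class's median, give or take 0.7 kcal/mol, is what to expect at ωB97M-V/def2-TZVP: it held in eight of ten or more of these steps. On this step itself 10.1 kcal/mol with the median added gives 8.7 kcal/mol, 0.0 kcal/mol from the 8.7 kcal/mol at ωB97M-V/def2-TZVP: within that allowance; without the median added the miss is 1.4 kcal/mol; this step is itself among the 462 steps counted.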